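`C[C:7]#[C:1]C.Fc1ccccc1[S:2][OH:9]>>C/[CH:7]=[C:1](\C)[S@@:2](c1ccccc1F)=[O:9]`

`C[C:7]#[C:1]C.Fc1c(F)c(F)c([S:2][OH:9])c(F)c1F>>C/[CH:7]=[C:1](\C)[S@:2](c1c(F)c(F)c(F)c(F)c1F)=[O:9]`

One class holds both reactions shown: taken from left to right as drawn, either one is a syn addition of a sulfenic acid to an alkyne over five centres, giving the vinyl sulfoxide.

The single change between the two structures is the aryl group on S2: a ring with one fluorine in the 2-fluorophenyl member, a ring with five in the pentafluorophenyl member. Left-hand side of each: two separate molecules. One is the alkyne, with C1 and C7 joined by a triple bond and a methyl group on each of those carbons. The other is the sulfenic acid, with the aryl group on S2, S2 bonded to O9, and O9 bonded to H9. Right-hand side of each: one molecule, the vinyl sulfoxide.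

Bond changes, the same for both members. New on the right-hand side: C7-H9 and C1-S2. Gone: O9-H9. C7-C1 is triple on the left-hand side and double on the right-hand side; the bond from sulfur to oxygen is single on the left-hand side and double on the right-hand side.

Where the changed group stands: on S2 on each side, with one ring carbon bonded directly to an atom whose bonds change. The fluorines stand further off, on the ring. In the 2-fluorophenyl member the one fluorine is on a ring carbon next to the carbon bonded to S2. In the pentafluorophenyl member fluorine is on all five other ring carbons: two next to that carbon, two beyond those, one opposite.

For both members the reaction energy is taken between the separate, relaxed molecules of the two sides, right-hand side less left-hand side; gas phase and electronic energy are common to the four reaction energies; reaction energies are ranked with their signs, the more negative being the lower, and not ranked at 1.0 kcal/mol or less apart; at neither level is a structure relaxed again: reactants and products stand as optimised at B3LYP-D3(BJ)/def2-SVP.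

Taken at M06-2X/def2-TZVP, the reaction energy is -22.9 kcal/mol in the 2-fluorophenyl member's case and -19.6 kcal/mol in the pentafluorophenyl member's, so that the 2-fluorophenyl member lies 3.3 kcal/mol lower.

At ωB97M-V/def2-TZVP, -27.1 kcal/mol is computed as the reaction energy of the 2-fluorophenyl member, -23.7 kcal/mol as that of the pentafluorophenyl member: a difference of 3.4 kcal/mol, and the 2-fluorophenyl member lies lower.

The difference, the pentafluorophenyl member's reaction energy less the 2-fluorophenyl member's, is what a formal exchange would cost or give: the pentafluorophenyl member's reaction forwards together with the 2-fluorophenyl member's backwards.

From M06-2X/def2-TZVP to ωB97M-V/def2-TZVP, -4.2 kcal/mol is the shift of the 2-fluorophenyl member's reaction energy and -4.1 kcal/mol that of the pentafluorophenyl member's; the difference was +3.3 kcal/mol and becomes +3.4 kcal/mol: a change of 0.1 kcal/mol.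

From 172 reactions of this class 217 pairs were formed and counted: by size, reaction energies shift by 2.9 kcal/mol in the median and differences change by 0.2 kcal/mol; eight in ten differences change by no more than 0.6 kcal/mol; 139 pairs can be ranked at M06-2X/def2-TZVP, and at ωB97M-V/def2-TZVP the ranking is unchanged in 132, reversed in none and lost, as too close, in 7; this pair is part of that count.

If a further pair from the class is to be judged, take the difference at ωB97M-V/def2-TZVP to be its value at M06-2X/def2-TZVP: within 0.6 kcal/mol of that value eight times out of ten; in 132 of the 139 ranked pairs the lower member stays the same; one reaction energy alone shifts by 2.9 kcal/mol in the median, at least double the 0.2 kcal/mol of a difference; what is measured is the change of level, not the error of either level.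

The rule, applied to this pair, misses by 0.1 kcal/mol, within the 0.6 kcal/mol allowed; and the 2-fluorophenyl member keeps the lower reaction energy from M06-2X/def2-TZVP to ωB97M-V/def2-TZVP.

How often such an estimate holds was counted on some computed cases of the class; for further cases it may hold less often.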